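Draw the substrate out and read along the chain: `C/[CH:6]=[CH:8]/[CH2:1][O:5]/[CH:9]=[CH:3]\C(N)=O`. At one end, C6 carries a methyl group and is double-bonded to C8. C8 is joined to the methylene carbon C1, and C1 holds the ether oxygen O5. On the other side of that oxygen, C9 is double-bonded to C3, and C3 carries a primary amide. So the two carbons that must meet, C3 and C6, each bear one substituent, with the ether oxygen between them in the chain. As drawn, the C8-C6 double bond is trans and the C3-C9 double bond is cis.

Any synthetic chemist will call this a Claisen rearrangement, and the bond changes are the same on both paths: `C/[CH:6]=[CH:8]/[CH2:1][O:5]/[CH:9]=[CH:3]\C(N)=O>>C[C@H:6]([CH:8]=[CH2:1])[C@@H:3](C(N)=O)[CH:9]=[O:5]`. C3-C6 forms and O5-C1 breaks. C9-O5 rises to a double bond, which gives the aldehyde, and C1-C8 rises to a double bond, which gives the terminal alkene. C3-C9 drops to a single bond and C8-C6 drops to a single bond.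

What separates the paths is shape. The six reacting atoms form a ring at the transition state, a chair on one path and a boat on the other. The chair path ends at `[CH2:1]=[CH:8][C@@H:6](C)[C@H:3]([CH:9]=[O:5])C(N)=O` and the boat path at `[CH2:1]=[CH:8][C@H:6](C)[C@H:3]([CH:9]=[O:5])C(N)=O`, two diastereomers with opposite configuration at C6.

The forecaster reasoned that a chair would stagger the substituents on the two partial bonds. The forecaster argued that a boat would force the ring ends into closer contact. It mistakenly thought that the methyl group on C6 and the amide on C3 could lie away from each other in the chair, and that the boat would push them together; with the double bonds as drawn, these groups are gauche in a chair and farther apart in a boat. The forecaster expected that the chair transition state would lie below the boat. It expected that the methyl and amide groups would widen the gap somewhat.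

Now the energies: what follows is electronic energy at ωB97M-V/def2-TZVP on geometries from B3LYP-D3(BJ)/def2-SVP in the gas phase wherever nothing else is named, with each barrier counted from the reactant at its lowest located minimum. On the ranking of the two shapes, the blind forecast that the chair path would have the lower barrier holds: the barrier in electronic energy above the reactant at its lowest located minimum at ωB97M-V/def2-TZVP//B3LYP-D3(BJ)/def2-SVP in the gas phase on the chair path, 26.6 kcal/mol, is lower than that on the boat path, 30.6 kcal/mol. The blind forecast of 6.0 kcal/mol for the gap by which the chair path would lie below the other, both barriers taken in electronic energy above the reactant at its lowest located minimum at ωB97M-V/def2-TZVP//B3LYP-D3(BJ)/def2-SVP in the gas phase, came out 2.0 kcal/mol too large, which counts as a hit.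

The chair path is favoured over the boat path, of the paths computed. In the calculation, the barrier in electronic energy above the reactant at its lowest located minimum at ωB97M-V/def2-TZVP//B3LYP-D3(BJ)/def2-SVP in the gas phase of the boat path lies 4.0 kcal/mol above that of the chair path. Turning to the two products, the reaction energy in electronic energy between the separate, relaxed molecules of the two sides at ωB97M-V/def2-TZVP//B3LYP-D3(BJ)/def2-SVP in the gas phase on the chair path, -14.7 kcal/mol, and that on the boat path, -15.1 kcal/mol, are about the same.

Next comes the question any practical reader asks: what do the two transition states look like? Two bonds deserve the attention, the one being made and the one being lost, and the geometries are the place to start. The optimised chair geometry has C3-C6 at 2.49 Å and O5-C1 at 2.04 Å at the chair transition state. The boat geometry, on the same two bonds, has C3-C6 at 2.57 Å and O5-C1 at 2.11 Å at the boat transition state.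

Before counting how far each bond has come, note that by bond order is meant the Wiberg bond order in the IAO basis, at B3LYP-D3(BJ)/def2-SVP. On the chair path, C3-C6 has made 25% of its change in bond order at the chair transition state, and O5-C1 has made 61% of its change in bond order. At the chair transition state, O5-C1 is further along than C3-C6. Over on the boat path, C3-C6 has made 22% of its change in bond order at the boat transition state, and O5-C1 has made 67% of its change in bond order. At the boat transition state, O5-C1 is further along than C3-C6. Along the path as a whole, the transition state is central in both paths.

Now the two shapes side by side, one bond at a time. For the bond being made, C3-C6 at the boat transition state, 2.57 Å, is longer than that bond at the chair transition state, 2.49 Å. In bond order, the share of its change in bond order that C3-C6 has made at the chair transition state, 25%, and that at the boat transition state, 22%, are about the same. The share of its change in bond order that O5-C1 has made at the chair transition state, 61%, is smaller than that at the boat transition state, 67%.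

The two transition states carry a second pair of barriers as well: the barrier in electronic energy above the reactant at its lowest located minimum at B3LYP-D3(BJ)/def2-SVP in the gas phase on the chair path, 20.8 kcal/mol, is lower than that on the boat path, 24.4 kcal/mol.

Does the O5-C1 distance at the transition state go along with the barrier in this pair?

In this pair the lower barrier in electronic energy above the reactant at its lowest located minimum at ωB97M-V/def2-TZVP//B3LYP-D3(BJ)/def2-SVP in the gas phase goes with the shorter O5-C1 distance at the transition state.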